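Let us start with what the drawing of `C#C[c:7]1[cH:1][n:6][o:5][cH:8]1` tells us. We have a ring of five atoms as drawn: C7, C1, N6, O5 and C8, closed back to C7. C7 carries the ethynyl group. C1 and C8 each carry one hydrogen, C1 sits next to the nitrogen N6, and C8 sits next to the oxygen O5. N6 and O5 are bonded to each other.

Now the products, `C#C[C:7]#[CH:8]` and `[N+:6]([O-:5])#[CH:1]`. To get there, C7-C1 breaks and C8-O5 breaks. C7 and C8 stay joined and leave as a second alkyne unit beside the ethynyl group already on C7. C1, N6 and O5 leave as a chain of three atoms, drawn with C1-N6 now a triple bond, a positive formal charge on N6 and a negative one on O5. At the saddle point the reacting atoms form a ring of five atoms.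

So two ring bonds are given up in a single step, and two fragments come out. How high is the barrier for that? And how does the number differ from one level to another when the structures are kept as they were optimised?

Before any energy goes on the board, the convention: the level is B3LYP-D3(BJ)/def2-SVP in the gas phase and the energies are given in electronic energy, unless something else is named; a barrier is counted from the minimum at the reactant end of the path.

For the climb out of the reactant minimum, the calculation finds a barrier in electronic energy above the minimum at the reactant end of the path at B3LYP-D3(BJ)/def2-SVP in the gas phase that comes to 91.5 kcal/mol. Between the two ends of the path we have a reaction energy of 74.2 kcal/mol in electronic energy between the minima at the two ends of the path at B3LYP-D3(BJ)/def2-SVP in the gas phase.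

What does the dispersion term contribute here? Leaving it out, we get a barrier in electronic energy above the minimum at the reactant end of the path at B3LYP/def2-SVP//B3LYP-D3(BJ)/def2-SVP in the gas phase that comes to 91.8 kcal/mol. Put as a shift, at B3LYP-D3(BJ)/def2-SVP, in electronic energy, the D3(BJ) dispersion term moves the barrier, counted from the minimum at the reactant end of the path, by 0.3 kcal/mol, which counts as about the same. The two ends are then separated by a reaction energy of 73.0 kcal/mol in electronic energy between the minima at the two ends of the path at B3LYP/def2-SVP//B3LYP-D3(BJ)/def2-SVP in the gas phase.

Next on the board is the remaining level, again as single points. Here the computed result is a barrier in electronic energy above the minimum at the reactant end of the path at M06-2X/def2-TZVP//B3LYP-D3(BJ)/def2-SVP in the gas phase that comes to 97.9 kcal/mol, and alongside it stands a reaction energy of 76.2 kcal/mol in electronic energy between the minima at the two ends of the path at M06-2X/def2-TZVP//B3LYP-D3(BJ)/def2-SVP in the gas phase. Against the geometry's own level, going from B3LYP-D3(BJ)/def2-SVP to M06-2X/def2-TZVP//B3LYP-D3(BJ)/def2-SVP, in electronic energy in the gas phase, raises the barrier, counted from the minimum at the reactant end of the path, by 6.4 kcal/mol.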